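`C[C:6](=[CH2:4])[NH:3][CH:7](C)[CH3:1]>>C/[C:6]([CH2:4][CH3:1])=[NH+:3]/[CH-:7]C`. As drawn, the starting material is a secondary amine carrying an isopropyl group and an isopropenyl group. One methyl group leaves the isopropyl carbon and lands on the terminal methylene of the alkene: C7-C1 breaks and C1-C4 forms. The product is drawn with a carbon-nitrogen double bond, a positive nitrogen and a carbanion carbon beside it.

Reactant end of the path, transition state, product end: in that order, the Wiberg orders (IAO basis, at B3LYP-D3(BJ)/def2-SVP) of the bonds that change: C1-C4 0.01, 0.49, 1.01; C7-C1 1.00, 0.42, 0.02; C7-N3 0.99, 1.26, 1.34; C6-C4 1.76, 1.44, 1.03. The methyl carbon C1 is the shared end of both bonds, and none of the bonds that form or break is clearly ahead at the transition state: each has gone through 48% to 59% of its change in bond order. Over the bonds that form or break (C1-C4 and C7-C1), and not over those that only change their order, the synchronicity at the transition state comes to 0.90; at 1 all of them would have gone through the same share of their change in bond order. The transition state has a single imaginary frequency of 591i cm-1; of the stretching of the two forming and breaking bonds in that mode C1-C4 makes up the largest share, 66%.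

Again reactant end, transition state, product end of the path: the labelled atoms' IAO charges, at B3LYP-D3(BJ)/def2-SVP, in e: C7 0.03, -0.08, -0.23; C1 -0.39, -0.47, -0.38; C4 -0.43, -0.29, -0.24; C6 0.13, 0.04, -0.03; N3 -0.33, -0.18, -0.09. N3 is the amine nitrogen, holding its hydrogen on both sides of the arrow and sitting between the isopropyl carbon C7 and the substituted alkene carbon C6. In the calculation, among the labelled atoms N3 has become more positive by 0.15 e on the way to the transition state, more than any other. N3 is an end of neither bond to the travelling methyl group; it sits next to C7-C1 through C7, and C6 separates it from C4, the methylene end of C1-C4.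

For this methyl transfer from C7 to C4 the calculation gives an 83.1 kcal/mol barrier in electronic energy above the minimum at the reactant end of the path at ωB97M-V/def2-TZVP//B3LYP-D3(BJ)/def2-SVP in the gas phase.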